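Which groups sit on the reacting atoms in `CC(=O)O[C@H:7]1[CH:6]=[N:3][CH2:9]1>>CC(=O)O/[CH:7]=[CH:6]/[N:3]=[CH2:9]`? On the left, an acetoxy group stands on C7, attached through its ester oxygen. C7 also carries one hydrogen and is a stereocentre. Its neighbour C6 carries one hydrogen and is doubly bonded to N3. N3 bears no substituent beyond its two ring neighbours, and C9 is a methylene carbon with two hydrogens.

As drawn, from left to right, this step is a four-electron ring opening of a 1-azetine.

How is the ring built? It has four atoms, in the order C7, C6, N3, C9, and C9 is singly bonded back to C7. C7 and C9 are saturated carbons, and C6-N3 is the one double bond in the ring. The carbon with the acetoxy group therefore stands between the methylene carbon and the carbon of the carbon-nitrogen double bond.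

Which bonds change? The C7-C9 bond breaks, and the ring opens there. The C7-C6 bond rises to a double bond. The N3-C9 bond rises to a double bond. The C6-N3 bond drops to a single bond. No new connection arises between atoms that were unconnected in the ring. No hydrogen moves from one atom to another, and no bond of the acetoxy group changes.

What is new in the product? It is an open chain with two double bonds, joined through the C6-N3 single bond. C7 now bears the acetoxy group and one hydrogen on a double bond and is no stereocentre; as drawn, the acetoxy group and N3 stand trans across that bond. C9 is a methylene end on nitrogen.

The geometries come from B3LYP-D3(BJ)/def2-SVP; the barriers, electronic energies in the gas phase, count from the reactant at its lowest located minimum. This step's barrier is 27.5 kcal/mol at B3LYP/def2-SVP and 27.9 kcal/mol at B3LYP-D3(BJ)/def2-SVP: it moves by +0.4 kcal/mol. That move has a median of -0.3 kcal/mol in its class (328 steps computed alike) and runs from -1.3 kcal/mol to +0.3 kcal/mol in eight of ten: this step lies over the upper end of that span. Between B3LYP/def2-SVP and B3LYP-D3(BJ)/def2-SVP the class's median move is small, -0.3 kcal/mol: on a next step of this class computed alike it is the allowance that counts: 1.0 kcal/mol around the barrier at B3LYP/def2-SVP with the median added, as in eight of ten or more of these steps. For this step too the sum came within the allowance: 27.2 kcal/mol, 0.7 kcal/mol from its barrier at B3LYP-D3(BJ)/def2-SVP.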